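A: In `Fc1c(F)c(F)c([C:8]([CH2:3][CH2:9][CH:1]=[CH2:2])=[CH2:4])c(F)c1F>>Fc1c(F)c(F)c([C:8](=[CH2:3])[CH2:4][CH2:2][CH:1]=[CH2:9])c(F)c1F`, a benzene ring carrying five fluorine atoms sits on C8. On the left, C8 is doubly bound to the methylene end C4 and singly bound to C3. C3 and C9 are two methylene groups bonded to each other, and C9 is joined to C1, which is doubly bound to the methylene end C2.

B: Which bonds change?

A: C2-C4 forms and C9-C3 breaks. C1-C9 rises to a double bond, and C3-C8 rises to a double bond. C2-C1 drops to a single bond, and C8-C4 drops to a single bond. At the transition state the reacting atoms form a ring of six atoms, a chair. The step drawn here, read from left to right, is a Cope rearrangement. The molecules on the two sides of this step are the same, though atoms have changed places: the step is degenerate.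

B: What would one expect of the energies from the structures alone?

A: The forecaster reasoned that the fluorinated ring would stay on a central carbon throughout. It reasoned that reactant and product should be one compound and equal in energy. For the saddle point, the forecaster pictured a delocalized cyclic array with partial radical character at C8 and C1. The forecaster expected the ring on C8 to stabilize that array by conjugation. The five fluorine atoms should weaken this conjugation slightly, and they should leave the stabilization in place. The barrier would then lie a little below that of the unsubstituted parent diene.

B: Which barrier do we quote first?

A: Unless something else is named, barriers are counted from the reactant at its lowest located minimum and given in electronic energy, in the gas phase, at ωB97M-V/def2-TZVP//B3LYP-D3(BJ)/def2-SVP. The calculation arrives at a barrier that comes to 37.6 kcal/mol in electronic energy above the reactant at its lowest located minimum at ωB97M-V/def2-TZVP//B3LYP-D3(BJ)/def2-SVP in the gas phase. The blind forecast of 30.0 kcal/mol for the barrier in electronic energy above the reactant at its lowest located minimum at ωB97M-V/def2-TZVP//B3LYP-D3(BJ)/def2-SVP in the gas phase lies 7.6 kcal/mol under the calculated value.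

B: And the minimum at the reactant end of the path?

A: It is a starting point of its own, with a barrier that comes to 34.5 kcal/mol in electronic energy above the minimum at the reactant end of the path at ωB97M-V/def2-TZVP//B3LYP-D3(BJ)/def2-SVP in the gas phase.

B: What do other levels say for the same structures?

A: One set of structures, the saddle point and the minima on both sides as optimised at B3LYP-D3(BJ)/def2-SVP, gives a barrier in electronic energy above the reactant at its lowest located minimum in the gas phase of 31.1 kcal/mol at B3LYP-D3(BJ)/def2-SVP, 29.2 kcal/mol at B3LYP/6-31G(d), 34.4 kcal/mol at M06-2X/def2-TZVP, 29.8 kcal/mol at PBE0-D3(BJ)/def2-TZVP and 37.6 kcal/mol at ωB97M-V/def2-TZVP.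

B: And each against the level of the geometries?

A: Take the smallest basis first: with B3LYP-D3(BJ)/def2-SVP as the reference, B3LYP/6-31G(d)//B3LYP-D3(BJ)/def2-SVP gives a barrier, counted from the reactant at its lowest located minimum, that is 1.9 kcal/mol lower, in electronic energy in the gas phase (this shift includes the effect of dropping the dispersion correction). Next, with B3LYP-D3(BJ)/def2-SVP as the reference, M06-2X/def2-TZVP//B3LYP-D3(BJ)/def2-SVP gives a barrier, counted from the reactant at its lowest located minimum, that is 3.3 kcal/mol higher, in electronic energy in the gas phase. Then, with B3LYP-D3(BJ)/def2-SVP as the reference, PBE0-D3(BJ)/def2-TZVP//B3LYP-D3(BJ)/def2-SVP gives a barrier, counted from the reactant at its lowest located minimum, that is 1.3 kcal/mol lower, in electronic energy in the gas phase.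

B: What happens with a continuum around the molecule?

A: There are four cases. In the first, going from the gas phase to a conductor-like polarizable continuum model of toluene at B3LYP-D3(BJ)/def2-SVP, in electronic energy, moves the barrier, counted from the reactant at its lowest located minimum, by 0.0 kcal/mol: the two values count as about the same. In the second, going from the gas phase to the SMD (solvation model based on density) continuum model of toluene at B3LYP-D3(BJ)/def2-SVP, in electronic energy, lowers the barrier, counted from the reactant at its lowest located minimum, by 1.2 kcal/mol. In the third, going from the gas phase to a conductor-like polarizable continuum model of acetonitrile at B3LYP-D3(BJ)/def2-SVP, in electronic energy, moves the barrier, counted from the reactant at its lowest located minimum, by 0.1 kcal/mol: the two values count as about the same. In the fourth, going from the gas phase to the SMD (solvation model based on density) continuum model of acetonitrile at B3LYP-D3(BJ)/def2-SVP, in electronic energy, lowers the barrier, counted from the reactant at its lowest located minimum, by 1.2 kcal/mol.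

B: Where does the step lead?

A: The step has a 0.0 kcal/mol reaction energy in electronic energy between the reactant and the product, each at its lowest located minimum at ωB97M-V/def2-TZVP//B3LYP-D3(BJ)/def2-SVP in the gas phase. The blind forecast of 0.0 kcal/mol for the reaction energy in electronic energy between the reactant and the product, each at its lowest located minimum at ωB97M-V/def2-TZVP//B3LYP-D3(BJ)/def2-SVP in the gas phase is exactly the calculated value and counts as a hit.

B: And between the two ends of the path?

A: The path has a -3.1 kcal/mol reaction energy in electronic energy between the minima at the two ends of the path at ωB97M-V/def2-TZVP//B3LYP-D3(BJ)/def2-SVP in the gas phase. It also shows a -2.6 kcal/mol reaction energy in electronic energy between the minima at the two ends of the path at B3LYP-D3(BJ)/def2-SVP in the gas phase.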